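Here is the step on the board: `CS[C:4](=[S:9])[O:8][C@H:7](CCC(=O)C(F)(F)F)[CH3:2]>>CS[C:4]([SH:9])=[O:8].O=C(CC[CH:7]=[CH2:2])C(F)(F)F`.

The forecaster pictured a six-membered cyclic arrangement that would carry H2 from C2 over to S9. Let us check that against the drawing before we go on. On the left, C7 carries O8, a methyl carbon C2 and a chain that ends in the trifluoromethyl ketone. O8 is joined to C4, and C4 bears the methylthio group and a double bond to S9. Walk around the atoms and we pass C2, H2, S9, C4, O8 and C7, then come back to C2. On the right, we have two molecules. One is a terminal alkene that keeps the ketone at the far end of its chain, and the other has the former H2 on S9 and O8 doubly bonded to C4. In the same step, H2-S9 forms, H2-C2 breaks and C7-O8 breaks. C2-C7 rises to a double bond, O8-C4 rises to a double bond and C4-S9 drops to a single bond.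

The step drawn here, read from left to right, is a Chugaev elimination.

Now the forecaster's line on the height of the climb. The forecaster expected C2 to cost a little as a primary carbon, and it reasoned that this would push the barrier slightly upward. The forecaster argued that the alkyl substituent on C7 would stabilise developing positive character there and help C7-O8 loosen. The forecaster judged the trifluoromethyl ketone too distant to conjugate with any reacting atom, and it reasoned that its inductive pull would fade along the methylene chain. From there the forecaster guessed a figure for the barrier. The forecaster pictured H2 roughly midway between C2 and S9. It reasoned that H2-C2 would be clearly stretched and that C7-O8 would be noticeably lengthened. The forecaster judged both bonds substantially but incompletely broken, and it concluded that the transition state would be central.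

We can now open the calculation. Unless the sentence names something else, read every energy as electronic energy at M06-2X/def2-TZVP on geometries from B3LYP-D3(BJ)/def2-SVP in the gas phase and every barrier as measured from the reactant at its lowest located minimum.

How high is the climb? The calculation gives a 43.3 kcal/mol barrier at M06-2X/def2-TZVP//B3LYP-D3(BJ)/def2-SVP in the gas phase, in electronic energy, above the reactant at its lowest located minimum. The blind forecast of 34.0 kcal/mol for the barrier in electronic energy above the reactant at its lowest located minimum at M06-2X/def2-TZVP//B3LYP-D3(BJ)/def2-SVP in the gas phase came out 9.3 kcal/mol too low.

For the step as a whole, we write down a reaction energy of 16.3 kcal/mol at M06-2X/def2-TZVP//B3LYP-D3(BJ)/def2-SVP in the gas phase, in electronic energy, between the separate, relaxed molecules of the two sides.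

Now we go to the geometry, and we begin on the carbon that gives up its hydrogen. There we have an H2-C2 distance of 1.10 Å at the reactant end of the path and an H2-C2 distance of 1.24 Å at the transition state. The forecast of 1.35 Å for H2-C2 came out 0.11 Å too long.

Next we look across the ring at the bond to the ester oxygen. The optimised structures have a C7-O8 distance of 1.46 Å at the reactant end of the path and a C7-O8 distance of 2.15 Å at the transition state. The forecast of 2.00 Å for C7-O8 came out 0.15 Å too short, which counts as a hit.

What about the sulfur end of the transfer? At S9 we find an H2-S9 distance of 1.82 Å, and the path ends with an H2-S9 distance of 1.35 Å at the product end of the path.

We turn from distances to the bonds themselves. Bond orders are Wiberg bond orders in the IAO basis and charges are IAO charges, at B3LYP-D3(BJ)/def2-SVP. The saddle point carries an H2-S9 bond order of 0.32 at the transition state, an H2-C2 bond order of 0.59 and a C7-O8 bond order of 0.25. The bond order of C7-O8 at the transition state, 0.25, is smaller than that of H2-C2, 0.59. Around the rest of the ring, we write down a C2-C7 bond order of 1.34 at the transition state, an O8-C4 bond order of 1.50 and a C4-S9 bond order of 1.28.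

What happens to the charge on the oxygen? O8 goes on the board with a charge of -0.32 e on O8 at the reactant end of the path and a charge of -0.47 e on O8 at the transition state.

How far has each bond come? H2-S9 stands at 33% of its change in bond order. H2-C2 stands at 38% of its change in bond order. C7-O8 stands at 72% of its change in bond order. At the transition state, C7-O8 is further along than H2-S9, and at the transition state, C7-O8 is further along than H2-C2. Along the path H2-S9 lags behind C7-O8, and along the path H2-C2 lags behind C7-O8. The path runs in one stage.

Last on the board is the saddle point as a whole. The three forming and breaking bonds have made 48% of their change in bond order on average at the transition state. The blind forecast that the transition state would be central holds: the saddle point is central.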